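Which groups sit on or next to the reacting atoms in `COC(=O)[CH:1]=[N+:2]=[N-:7].COC[CH:3]=[S:6]>>COC[C@H:3]1[N:7]=[N:2][C@@H:1](C(=O)OC)[S:6]1`? In the diazo compound, C1 carries one hydrogen and a methyl ester group, and the carbonyl carbon of that ester is its direct neighbour. C1 is doubly bonded to N2, which bears the positive formal charge, and N7 at the end of the chain bears the negative one. In the thiocarbonyl compound, C3 carries one hydrogen and a methoxymethyl group and is doubly bonded to S6.

The step drawn here, read from left to right, is a 1,3-dipolar cycloaddition of a diazo compound to a thiocarbonyl group.

Which bonds change, and between which atoms? Two bonds form: C1-S6 joins the carbon of the diazo compound to the sulfur, and N7-C3 joins the terminal nitrogen to the thiocarbonyl carbon. C1-N2 drops to a single bond, and S6-C3 drops to a single bond.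

What is new in the product? A five-membered ring of C1, S6, C3, N7 and N2 carries the methyl ester group on C1 and the methoxymethyl group on C3. Each of these two carbons is now a stereocentre with one hydrogen, and the product has no formal charges.

Electronic energies in the gas phase, barriers from the separated molecules; both levels on geometries from B3LYP-D3(BJ)/def2-SVP.

From B3LYP-D3(BJ)/def2-SVP to ωB97M-V/def2-TZVP this step's barrier goes from 3.4 kcal/mol to 8.2 kcal/mol: by +4.8 kcal/mol. That move has a median of +4.2 kcal/mol in its class (41 steps computed alike) and runs from +3.2 kcal/mol to +5.0 kcal/mol in eight of ten: this step lies inside that span. For a next step of this class computed alike, add the class's median to its barrier at B3LYP-D3(BJ)/def2-SVP and allow 1.0 kcal/mol either way for the barrier at ωB97M-V/def2-TZVP: eight of ten or more of the counted steps lay inside. With nothing added this step's barriers at B3LYP-D3(BJ)/def2-SVP and at ωB97M-V/def2-TZVP lie 4.8 kcal/mol apart; the class's median added gives a sum of 7.6 kcal/mol, 0.6 kcal/mol away: within the allowance. None of the 41 steps counted is this step.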